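`CC(=O)N(C)[C@@H:6](C)[C:7](=O)[CH:2]=[N+:5]=[N-:1]`

Look for the bonds to be made and broken, C6-C2, C6-C7 and C2-N5, in this reaction: `CC(=O)N(C)[C@@H:6](C)[C:7](=O)[CH:2]=[N+:5]=[N-:1]>>CC(=O)N(C)[C@@H:6](C)[CH:2]=[C:7]=O.[N:5]#[N:1]`. As drawn, from left to right, this step is a Wolff rearrangement.

What do you have on the left? One molecule, `CC(=O)N(C)[C@@H:6](C)[C:7](=O)[CH:2]=[N+:5]=[N-:1]`, a ketone with a diazo group on one side of its carbonyl carbon. Which atom is that carbonyl carbon? It is C7: it holds its oxygen by a double bond and has two carbon neighbours, C6 and C2. C2 is the diazo carbon. It bears one hydrogen and a double bond to N5, and N5, with a formal positive charge, is joined by a double bond to N1, with a formal negative charge. What sits on C6? One hydrogen, one methyl group and an amide nitrogen, and that nitrogen carries a methyl group and an acetyl group of its own. C6 is a stereocentre as drawn, and the molecule has no ring.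

Now take the changes one at a time. C6-C2 forms, so C6 gains C2 as a new carbon neighbour. C6-C7 breaks. C2-N5 breaks, so N5 and N1 part from the carbon skeleton as a separate molecule. C7-C2 rises to a double bond. N5-N1, drawn double on the left, is drawn triple on the right.

What do you have on the right? Two molecules. One is the ketene `CC(=O)N(C)[C@@H:6](C)[CH:2]=[C:7]=O`, where C2 bears its hydrogen, C6 and a double bond to C7, and C7 bears two double bonds, one to C2 and one to its oxygen. The other is dinitrogen, `N#N`, with both formal charges gone. C6 keeps its hydrogen, its methyl group and its amide nitrogen.

Both barriers count from the reactant at its lowest located minimum, at B3LYP-D3(BJ)/def2-SVP, with geometries and harmonic frequencies of that level, as an ideal gas at 298.15 K and 1 atm; in this class one molecule passes through the saddle point. The Gibbs free energy of activation is the electronic barrier plus the changes in zero-point energy and thermal enthalpy, plus the entropy term, which is minus the temperature times the change in entropy. In electronic energy 44.3 kcal/mol, in free energy 40.1 kcal/mol: this reaction's correction comes to -4.2 kcal/mol. By itself the entropy term is -1.2 kcal/mol: on one molecule's way to the saddle point, translation and nearly all rotation stay as they were. Four in five of 104 counted reactions of the class show a correction from -5.6 kcal/mol to -3.6 kcal/mol, median -4.9 kcal/mol; here it lies inside that range. For a further reaction of the class: its electronic barrier less 4.9 kcal/mol, margin 1.3 kcal/mol: enough in at least four of five counted reactions. Here: 44.3 kcal/mol less 4.9 kcal/mol leaves 39.4 kcal/mol, against 40.1 kcal/mol computed: 0.7 kcal/mol apart, inside the margin. On the same geometries the more reliable ωB97M-V/def2-TZVP gives this step an electronic barrier of 37.0 kcal/mol.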